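`[F:2][C:5][F:9].CC(C)(c1ccc([N+](=O)[O-])cc1)[C:7]#[CH:6]`

Bonds to make and break, by label, starting from C5-C6 and C5-C7 on this drawing: `[F:2][C:5][F:9].CC(C)(c1ccc([N+](=O)[O-])cc1)[C:7]#[CH:6]>>CC(C)(c1ccc([N+](=O)[O-])cc1)[C:7]1=[CH:6][C@@:5]1([F:2])[F:9]`. As drawn, from left to right, this step is an addition of a singlet carbene to an alkyne (a cyclopropene forms).

Left side, two molecules. One is difluorocarbene, `[F:2][C:5][F:9]`: a lone carbon, C5, carrying the two fluorines F2 and F9. The other is a terminal alkyne, `[CH:6]#[C:7]C(C)(C)c1ccc([N+](=O)[O-])cc1`, with its triple bond between C6 and C7. C6 is the alkyne end and carries one hydrogen. C7 is the internal alkyne carbon, and its substituent is a quaternary carbon holding two methyl groups and a phenyl ring with a nitro group in the para position. Right side, one molecule: `CC(C)(C1=CC1(F)F)c1ccc([N+](=O)[O-])cc1`, a cyclopropene with the two fluorines on its saturated ring carbon.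

Now the bond changes. C5-C6 forms, and C5-C7 forms, both at the one carbene carbon. Two bonds form and none breaks as drawn. C5 has two bonds in the carbene and four in the product. C6-C7 is drawn triple on the left and double on the right, and C5, C6 and C7 make up the three-membered ring. Every atom of the two molecules on the left stands in the one molecule on the right, and no by-product appears in the drawing.

Everything here is at B3LYP-D3(BJ)/def2-SVP in the gas phase, the geometries and harmonic frequencies too; throughout this class two molecules become one; the two reaction energies told here are taken between the separate, relaxed molecules of the two sides, as the product side's energy less the reactant side's. The electronic reaction energy of this step, -58.1 kcal/mol, becomes -54.3 kcal/mol with zero-point energy: the correction amounts to +3.8 kcal/mol. Zero-point energy is what vibrations hold even at absolute zero; one molecule made from two has more vibrations than the two had together. For the 22,029 computed steps of whatever class in which two molecules become one, the largest with 28 non-hydrogen atoms, the corrections centre on a median of +4.5 kcal/mol, with four in five between +3.4 kcal/mol and +5.6 kcal/mol; for a similar step of a class not counted here: add 4.5 kcal/mol to its electronic reaction energy; margin 1.1 kcal/mol. That margin comes from the classes counted, most of them cycloadditions, and holds less often outside them. In this one class 239 steps are counted: median correction +3.7 kcal/mol, four fifths of them between +3.4 kcal/mol and +3.9 kcal/mol; this step lies inside that range. The reaction energy with zero-point energy of a further step of this class is estimated by its electronic reaction energy plus 3.7 kcal/mol, the margin being 0.3 kcal/mol, as far as that range reaches from the median; the margins told here describe the correction's spread, not the reaction energy's accuracy. For this step the coarser estimate is -53.6 kcal/mol, the computed value -54.3 kcal/mol: 0.7 kcal/mol away, inside the coarser rule's margin of 1.1 kcal/mol. With the class's median instead, -58.1 kcal/mol plus 3.7 kcal/mol makes -54.4 kcal/mol, 0.1 kcal/mol away from the computed -54.3 kcal/mol, inside the class's margin of 0.3 kcal/mol; of the two the class's rule lands nearer. On the same geometries the more reliable ωB97M-V/def2-TZVP gives this step an electronic reaction energy of -50.5 kcal/mol.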